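Start from the drawing. The diene is `COC(=O)[C:5]([C:2](C)=[CH2:3])=[CH2:6]` and the aldehyde is `c1coc([CH:1]=[O:9])n1`. On the diene, C5 carries the ester group, C2 carries the methyl group, and these two carbons are bonded to each other. C3 sits next to C2 and C6 next to C5, and both are methylene ends. On the aldehyde, C1 is double-bonded to O9 and stands directly on a five-membered ring holding one oxygen and one nitrogen.

So the two ends of the diene are different, and the fork comes from that. One pairing is drawn as `COC(=O)[C:5]([C:2](C)=[CH2:3])=[CH2:6].c1coc([CH:1]=[O:9])n1>>COC(=O)[C:5]1=[C:2](C)[CH2:3][C@@H:1](c2ncco2)[O:9][CH2:6]1`: C3-C1 forms and C6-O9 forms. Paths 1 and 2 go this way, to `COC(=O)[C:5]1=[C:2](C)[CH2:3][C@H:1](c2ncco2)[O:9][CH2:6]1` and `COC(=O)[C:5]1=[C:2](C)[CH2:3][C@@H:1](c2ncco2)[O:9][CH2:6]1`. In these products, O9 links C1 to C6 and C3 links C1 to C2. The other pairing has C6-C1 and C3-O9 as the new bonds. Paths 3 and 4 go this way, to `COC(=O)[C:5]1=[C:2](C)[CH2:3][O:9][C@H:1](c2ncco2)[CH2:6]1` and `COC(=O)[C:5]1=[C:2](C)[CH2:3][O:9][C@@H:1](c2ncco2)[CH2:6]1`, with O9 now linking C1 to C3. The product ring has six atoms in each case, and the two products drawn for one pairing are mirror images; the configuration drawn at C1 is arbitrary, as each path gives both enantiomers.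

Each pairing also comes under two names: path 1 is endo and path 2 exo, path 3 is endo and path 4 exo. On every path, C2-C5 rises to a double bond, C3-C2 and C5-C6 drop to single bonds, and C1-O9 drops to a single bond. At each transition state the reacting atoms form a ring of six atoms.

Open for now: which pairing comes to the lower barrier, and what separates endo from exo inside one pairing? Bond orders are Wiberg bond orders in the IAO basis, at B3LYP-D3(BJ)/def2-SVP. How far have the new bonds come at each transition state?

Take the exo route of the pairing with C3-C1 and C6-O9. It has 2.20 Å for C3-C1 and 1.94 Å for C6-O9 at the transition state of path 2. On bond order, C3-C1 stands at 38% of its change in bond order, and C6-O9 stands at 42% of its change in bond order.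

The endo route with the same new bonds has 2.13 Å for C3-C1 and 1.95 Å for C6-O9 at the transition state of path 1. On bond order, C3-C1 stands at 40% of its change in bond order, and C6-O9 stands at 42% of its change in bond order.

Now the other pairing, endo route: it has 2.08 Å for C6-C1 and 2.00 Å for C3-O9 at the transition state of path 3. On bond order, C6-C1 stands at 43% of its change in bond order, and C3-O9 stands at 38% of its change in bond order.

Its exo route has 2.12 Å for C6-C1 and 1.98 Å for C3-O9 at the transition state of path 4. On bond order, C6-C1 stands at 42% of its change in bond order, and C3-O9 stands at 40% of its change in bond order.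

Next, how high is each barrier? Unless something else is named, an energy here is an electronic energy at ωB97M-V/def2-TZVP on geometries from B3LYP-D3(BJ)/def2-SVP in the gas phase and a barrier is counted from the separated molecules. Side by side, in rising order of the barrier in electronic energy above the separated molecules at ωB97M-V/def2-TZVP//B3LYP-D3(BJ)/def2-SVP in the gas phase: path 1, 16.4 kcal/mol; path 2, 19.0 kcal/mol, and path 3, 19.9 kcal/mol, about the same; path 4, 22.8 kcal/mol.

Inside the pairing of C3-C1 with C6-O9, the barrier in electronic energy above the separated molecules at ωB97M-V/def2-TZVP//B3LYP-D3(BJ)/def2-SVP in the gas phase of path 1 lies 2.6 kcal/mol below that of path 2. Path 1 is favoured over path 2, of the paths computed. Across to the other pairing, the barrier in electronic energy above the separated molecules at ωB97M-V/def2-TZVP//B3LYP-D3(BJ)/def2-SVP in the gas phase of path 3 lies 3.5 kcal/mol above that of path 1. Set beside path 4, the barrier in electronic energy above the separated molecules at ωB97M-V/def2-TZVP//B3LYP-D3(BJ)/def2-SVP in the gas phase of path 1 lies 6.4 kcal/mol below that of path 4.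

What about the products of the four paths? Here, in rising order of the reaction energy in electronic energy between the separate, relaxed molecules of the two sides at ωB97M-V/def2-TZVP//B3LYP-D3(BJ)/def2-SVP in the gas phase: path 3, -33.5 kcal/mol, and path 4, -33.5 kcal/mol, and path 1, -33.2 kcal/mol, and path 2, -33.2 kcal/mol, about the same.

Back to the transition states, one question at a time. How do the two new bonds of the pairing with C3-C1 compare? At the transition state of path 1, C6-O9 and C3-C1 are about equally far along, and C6-O9 and C3-C1 are about equally far along at the transition state of path 2.

Where does each transition state stand on its path? The transition state of path 2 is early. The transition state of path 1 is central, the transition state of path 3 is central, and the transition state of path 4 is central.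

One last note for later, on the same four paths. The calculation has a barrier of 10.9 kcal/mol in electronic energy above the separated molecules at B3LYP-D3(BJ)/def2-SVP in the gas phase on path 1. Beside it stands a barrier of 13.5 kcal/mol in electronic energy above the separated molecules at B3LYP-D3(BJ)/def2-SVP in the gas phase on path 2. Next comes a barrier of 13.6 kcal/mol in electronic energy above the separated molecules at B3LYP-D3(BJ)/def2-SVP in the gas phase on path 3. Then comes a barrier of 17.1 kcal/mol in electronic energy above the separated molecules at B3LYP-D3(BJ)/def2-SVP in the gas phase on path 4.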